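`Fc1ccccc1[C:6]#[N+:2][S-:8].c1csc([CH:5]=[CH2:9])n1>>Fc1ccccc1[C:6]1=[N:2][S:8][C@H:5](c2nccs2)[CH2:9]1`

`COC(=O)C[C:6]#[N+:2][S-:8].c1csc([CH:5]=[CH2:9])n1>>COC(=O)C[C:6]1=[N:2][S:8][C@H:5](c2nccs2)[CH2:9]1`

One class holds both reactions shown: taken from left to right as drawn, either one is a 1,3-dipolar cycloaddition of a nitrile sulfide to an alkene.

The 2-fluorophenyl member and the (methoxycarbonyl)methyl member share one alkene partner, `c1csc([CH:5]=[CH2:9])n1`, in which C5 carries a thiazole ring and C9 is the methylene end, and both bring the three-atom chain C6, N2, S8 of a nitrile sulfide. On the left-hand side of each reaction stand two separate molecules: that alkene and the nitrile sulfide, `Fc1ccccc1[C:6]#[N+:2][S-:8]` in the 2-fluorophenyl member and `COC(=O)C[C:6]#[N+:2][S-:8]` in the (methoxycarbonyl)methyl member. On the right-hand side stands one molecule, `Fc1ccccc1[C:6]1=[N:2][S:8][C@H:5](c2nccs2)[CH2:9]1` and `COC(=O)C[C:6]1=[N:2][S:8][C@H:5](c2nccs2)[CH2:9]1` in the same order, with a five-membered ring of C6, N2, S8, C5 and C9. Two bonds are new on that side in both reactions: C6-C9 and S8-C5. No pair of bonded atoms on the left-hand side is parted on the right-hand side. C9-C5 drops to a single bond, and C6-N2, drawn triple on the left, is drawn double on the right. The formal charges on N2 and S8 are gone. The one group that is changed is the substituent on C6, an atom whose bonds change, and it stands on C6 on both sides. In the 2-fluorophenyl member, a benzene ring is bonded to C6, with fluorine on the ring carbon next to the point of attachment. In the (methoxycarbonyl)methyl member, a methylene carbon is bonded to C6 and bears the ester group.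

The four reaction energies are electronic energies, computed for the gas phase; lower means further towards the negative; at 1.0 kcal/mol or less apart, two reaction energies are too close to call; structures are not part of the comparison: reactants and products are those optimised at B3LYP-D3(BJ)/def2-SVP for both levels; a reaction energy is, for both members, the difference between the separate, relaxed molecules of the two sides, left-hand side subtracted from right-hand side.

At B3LYP-D3(BJ)/def2-SVP, -43.1 kcal/mol is computed as the reaction energy of the 2-fluorophenyl member, -46.4 kcal/mol as that of the (methoxycarbonyl)methyl member: the (methoxycarbonyl)methyl member is lower in reaction energy by 3.3 kcal/mol.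

At B3LYP-D3(BJ)/def2-TZVP the 2-fluorophenyl member shows a reaction energy of -39.1 kcal/mol, the (methoxycarbonyl)methyl member one of -42.4 kcal/mol; the difference comes to 3.3 kcal/mol, and the lower value belongs to the (methoxycarbonyl)methyl member.

On paper, the (methoxycarbonyl)methyl member's reaction forwards and the 2-fluorophenyl member's backwards add up to an exchange, whose energy is the (methoxycarbonyl)methyl member's reaction energy less the 2-fluorophenyl member's.

The 2-fluorophenyl member's reaction energy shifts by +4.0 kcal/mol between B3LYP-D3(BJ)/def2-SVP and B3LYP-D3(BJ)/def2-TZVP; the (methoxycarbonyl)methyl member's shifts by +4.0 kcal/mol: the difference stays at -3.3 kcal/mol, the same to the tenth.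

For 1,131 pairs from 621 reactions of the class, one reaction energy shifts by 3.6 kcal/mol and a pair's difference by 0.5 kcal/mol (median sizes); in eight pairs out of ten the difference changes by 1.1 kcal/mol at most; of 879 pairs with a lower member at B3LYP-D3(BJ)/def2-SVP, that member is still the lower at B3LYP-D3(BJ)/def2-TZVP in 820, the other one in none, and the call is too close in 59; that count includes this pair.

If a further pair from the class is to be judged, the difference at B3LYP-D3(BJ)/def2-SVP serves as the estimate at B3LYP-D3(BJ)/def2-TZVP, to within 1.1 kcal/mol eight times out of ten; in 820 of the 879 ranked pairs the lower member stays the same; single reaction energies are shifted at least twice as much, 3.6 kcal/mol against 0.5 kcal/mol in the median; the counts compare one setting with the other and give no verdict on either level.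

In this pair the difference is the same to the tenth at both settings, within the rule's 1.1 kcal/mol; the ranking is the same both times: the (methoxycarbonyl)methyl member lies lower at B3LYP-D3(BJ)/def2-SVP and at B3LYP-D3(BJ)/def2-TZVP.

How often such an estimate holds was counted on some computed cases of the class; for further cases it may hold less often.

B3LYP-D3(BJ)/def2-TZVP puts the reaction energies too high: on the same geometries ωB97M-V/def2-TZVP gives -51.1 kcal/mol for the 2-fluorophenyl member and -53.9 kcal/mol for the (methoxycarbonyl)methyl member.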